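Both reactions join methyl vinyl selenide, `[CH2:1]=[CH:8][Se]C`, to a nitrile sulfide: `Fc1ccccc1[C:7]#[N+:4][S-:2]` in the 2-fluorophenyl member and `COC(=O)C[C:7]#[N+:4][S-:2]` in the (methoxycarbonyl)methyl member. C7, the carbon end of the nitrile sulfide, bonds to C8, the carbon that bears selenium. S2 bonds to C1, the terminal methylene end of the alkene. The product carries a five-membered ring. The group that varies sits directly on C7, an atom that gains a bond. In the 2-fluorophenyl member a benzene ring stands on C7, with fluorine on the ring carbon next to the point of attachment. In the (methoxycarbonyl)methyl member a methylene stands on C7, and the ester group hangs on that methylene.

The forecaster reasoned that the methylene would insulate the ester from C7 and that the group would act only inductively. The forecaster judged that this pull should help the dipole accept density from an alkene enriched by the selenium lone pair. For the 2-fluorophenyl group the forecaster expected conjugation with the carbon-nitrogen-sulfur system to stabilise the linear dipole. The forecaster reasoned that part of this conjugation would be lost on bending and that more distortion energy would be needed. It thought the ortho fluorine would add a further twist beside the forming C7-C8 bond. The forecaster concluded that the (methoxycarbonyl)methyl member should have the lower barrier. The forecaster guessed a size for the gap as well.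

Energies are given in electronic energy at ωB97M-V/def2-TZVP//B3LYP-D3(BJ)/def2-SVP in the gas phase, unless something else is named, and a barrier is counted from the separated molecules. On the direction of the effect, the blind forecast that the (methoxycarbonyl)methyl member would have the lower barrier holds: the barrier in electronic energy above the separated molecules at ωB97M-V/def2-TZVP//B3LYP-D3(BJ)/def2-SVP in the gas phase for the (methoxycarbonyl)methyl member, 7.5 kcal/mol, is lower than that for the 2-fluorophenyl member, 9.4 kcal/mol. The blind forecast of 2.0 kcal/mol for the gap by which the (methoxycarbonyl)methyl member would lie below the other, both barriers taken in electronic energy above the separated molecules at ωB97M-V/def2-TZVP//B3LYP-D3(BJ)/def2-SVP in the gas phase, came out 0.1 kcal/mol too large, which counts as a hit. In the calculation, the barrier in electronic energy above the separated molecules at ωB97M-V/def2-TZVP//B3LYP-D3(BJ)/def2-SVP in the gas phase of the (methoxycarbonyl)methyl member lies 1.9 kcal/mol below that of the 2-fluorophenyl member.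

By bond order is meant the Wiberg bond order in the IAO basis, by charge the IAO charge, at B3LYP-D3(BJ)/def2-SVP. The group sits on C7. The bonds to ask about are C7-C8, at that atom, and S2-C1, at the sulfur end. At the transition state of the 2-fluorophenyl member, S2-C1 and C7-C8 are about equally far along, and at the transition state of the (methoxycarbonyl)methyl member, S2-C1 and C7-C8 are about equally far along. The transition state is early in both members. The two members are about the same in the share of its change in bond order that C7-C8 has made, the share of its change in bond order that S2-C1 has made, the charge on C7, the charge on C8 and the charge on C1, all at the transition state. Turning to the sulfur end, the charge on S2 at the transition state of the 2-fluorophenyl member, 0.05 e, is more positive than that at the transition state of the (methoxycarbonyl)methyl member, 0.01 e. The step ends at the closed ring, and there the reaction energy in electronic energy between the separate, relaxed molecules of the two sides at ωB97M-V/def2-TZVP//B3LYP-D3(BJ)/def2-SVP in the gas phase for the (methoxycarbonyl)methyl member, -56.8 kcal/mol, is lower than that for the 2-fluorophenyl member, -53.7 kcal/mol. Last comes a second pair of barriers: the barrier in electronic energy above the separated molecules at B3LYP-D3(BJ)/def2-SVP in the gas phase for the 2-fluorophenyl member, 4.8 kcal/mol, is higher than that for the (methoxycarbonyl)methyl member, 2.0 kcal/mol.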